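You have two bonds to make here, and the drawing names them: `C/[N+:2]([O-:6])=[CH:7]/c1cccs1.O=C[CH:8]=[CH2:5]>>C[N:2]1[O:6][CH2:5][C@@H:8](C=O)[C@H:7]1c1cccs1`. Two bonds form, C7-C8 and O6-C5. C7-N2 drops to a single bond, and C8-C5 drops to a single bond. The step drawn here, read from left to right, is a 1,3-dipolar cycloaddition of a nitrone to an alkene. N2 and O6 carry formal charges on the left and none on the right. The formyl group stays on C8, the sulfur ring stays on C7, and the methyl group stays on N2. The saddle point in front of us is exo, with the formyl group s-trans to the reacting C8-C5 double bond.

So how high is the barrier of this step? Is that one number? One saddle point can be quoted in several ways, so which kind of energy are you counting, and with which method?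

Let us fix a convention: the level is ωB97M-V/def2-TZVP//B3LYP-D3(BJ)/def2-SVP in the gas phase, the energies are given in electronic energy and a barrier is counted from the complex of the two partners, unless something else is named. This saddle point has a barrier of 18.6 kcal/mol in electronic energy above the complex of the two partners at ωB97M-V/def2-TZVP//B3LYP-D3(BJ)/def2-SVP in the gas phase.

Now walk through the kinds of energy, one at a time. What comes first? Next to the bare value stands a barrier of 19.1 kcal/mol in electronic energy with zero-point energy above the complex of the two partners at ωB97M-V/def2-TZVP//B3LYP-D3(BJ)/def2-SVP in the gas phase.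

The enthalpy of activation is the difference in enthalpy between the saddle point and its starting minimum, with the thermal energy of the molecule counted in. For this saddle point you read a barrier of 17.9 kcal/mol in enthalpy above the complex of the two partners at ωB97M-V/def2-TZVP//B3LYP-D3(BJ)/def2-SVP in the gas phase.

What about free energy? The calculation gives a barrier of 21.5 kcal/mol in free energy (harmonic, 1 atm) above the complex of the two partners at ωB97M-V/def2-TZVP//B3LYP-D3(BJ)/def2-SVP in the gas phase. Treat the low modes differently and you have a barrier of 20.6 kcal/mol in free energy (low modes after Grimme, 1 atm) above the complex of the two partners at ωB97M-V/def2-TZVP//B3LYP-D3(BJ)/def2-SVP in the gas phase. Then take the other standard state. The harmonic treatment now shows a barrier of 21.5 kcal/mol in free energy (harmonic, 1 M) above the complex of the two partners at ωB97M-V/def2-TZVP//B3LYP-D3(BJ)/def2-SVP in the gas phase. The treatment of the low modes shows a barrier of 20.6 kcal/mol in free energy (low modes after Grimme, 1 M) above the complex of the two partners at ωB97M-V/def2-TZVP//B3LYP-D3(BJ)/def2-SVP in the gas phase.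

Now keep the structures and swap the method. What does each one give? With the saddle point and the minima on both sides kept as optimised at B3LYP-D3(BJ)/def2-SVP, the barrier in electronic energy above the complex of the two partners in the gas phase comes to 17.4 kcal/mol at B3LYP-D3(BJ)/def2-SVP, 18.7 kcal/mol at B3LYP/6-31G(d), 16.7 kcal/mol at B3LYP-D3(BJ)/6-31G(d) and 18.6 kcal/mol at ωB97M-V/def2-TZVP. Take each against the method that produced the geometries. Going from B3LYP-D3(BJ)/def2-SVP to B3LYP/6-31G(d)//B3LYP-D3(BJ)/def2-SVP, in electronic energy in the gas phase, raises the barrier, counted from the complex of the two partners, by 1.3 kcal/mol. Likewise, going from B3LYP-D3(BJ)/def2-SVP to B3LYP-D3(BJ)/6-31G(d)//B3LYP-D3(BJ)/def2-SVP, in electronic energy in the gas phase, moves the barrier, counted from the complex of the two partners, by 0.7 kcal/mol: the two values count as about the same.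

Where does the step lead? The geometry's own method finds a reaction energy that comes to -6.7 kcal/mol in electronic energy between the minima at the two ends of the path at B3LYP-D3(BJ)/def2-SVP in the gas phase. Our convention yields a reaction energy that comes to -15.7 kcal/mol in electronic energy between the minima at the two ends of the path at ωB97M-V/def2-TZVP//B3LYP-D3(BJ)/def2-SVP in the gas phase.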